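`Clc1ccc([C:8]#[N+:1][S-:9])cc1.C[C:7]#[CH:5]>>C[c:7]1[c:8](-c2ccc(Cl)cc2)[n:1][s:9][cH:5]1`

`Clc1ccc([C:8]#[N+:1][S-:9])cc1.Cl[C:7]#[CH:5]>>Clc1ccc(-[c:8]2[n:1][s:9][cH:5][c:7]2Cl)cc1`

Read from left to right, both reactions drawn here are of one class: each is a 1,3-dipolar cycloaddition of a nitrile sulfide to an alkyne.

The methyl member and the chloro member share one partner, a nitrile sulfide. Its chain runs from C8 through N1 to S9: C8 is triple-bonded to N1, which bears the formal positive charge, and N1 is singly bonded to S9, which bears the formal negative charge. C8 also carries a benzene ring with a chlorine atom para to it. The other partner in each member is a terminal alkyne, with a triple bond between C5, which bears a hydrogen atom, and C7. In both reactions the new bonds C8-C7 and S9-C5 form. C8-N1 and C7-C5 are triple bonds in the reactants and ring bonds in the products, and no bond breaks. The one group that is changed sits on C7, an atom of the new bond C8-C7: the methyl member has a methyl group there, the chloro member a chlorine atom. Each product is an isothiazole, a five-membered ring of sulfur, nitrogen and three carbon atoms. Around this ring, N1 stays bonded to S9, then come C5, with its hydrogen atom, C7, with the changed group, and C8, with the chlorinated benzene ring.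

For either member a barrier is the height above the separated molecules; a gap is called only where it is larger than 1.0 kcal/mol; each structure is the one optimised at B3LYP-D3(BJ)/def2-SVP, whatever the level of its energy; electronic energy and the gas phase apply to every barrier here. At B3LYP-D3(BJ)/def2-SVP the calculation gives 9.9 kcal/mol for the methyl member and 8.4 kcal/mol for the chloro member; between the two lies a gap of 1.5 kcal/mol, the chloro member being the lower. For the methyl member the barrier at B3LYP-D3(BJ)/def2-TZVP is 12.1 kcal/mol, for the chloro member it is 10.6 kcal/mol; between the two lies a gap of 1.5 kcal/mol, the chloro member being the lower. The change from B3LYP-D3(BJ)/def2-SVP to B3LYP-D3(BJ)/def2-TZVP moves the methyl member's barrier by +2.2 kcal/mol and the chloro member's by +2.2 kcal/mol: taken as the chloro member's barrier less the methyl member's, the gap is -1.5 kcal/mol before the change and after, the same to the tenth. For the 312 pairs counted in this class, which 247 reactions make up, by size, the median move is 2.2 kcal/mol for a barrier and 0.2 kcal/mol for a gap, and eight gaps of ten move by 0.6 kcal/mol or less; where the gap is called at B3LYP-D3(BJ)/def2-SVP, in 99 pairs, the order holds at B3LYP-D3(BJ)/def2-TZVP in 81, turns in none and is too close to call in 18; this pair is one of those counted. Turning to a further pair of the class, take the gap at B3LYP-D3(BJ)/def2-SVP as the estimate of the gap at B3LYP-D3(BJ)/def2-TZVP, usually to within 0.6 kcal/mol; a barrier by itself moves by 2.2 kcal/mol in the median, at least twice as far as a gap (0.2 kcal/mol); how true either level is lies outside these numbers. The gap of this pair moves by 0.0 kcal/mol, which lies within the 0.6 kcal/mol that covers eight cases of ten; the pair's order holds: the chloro member has the lower barrier at B3LYP-D3(BJ)/def2-SVP and at B3LYP-D3(BJ)/def2-TZVP.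

How often such an estimate holds was counted on some computed cases of the class; for further cases it may hold less often.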